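`C[n:7]1[n:9][n:3][c:4](-c2ccc(Oc3ccccc3)o2)[n:6]1`

The reactant is a tetrazole, a five-membered ring of four nitrogen atoms and one carbon atom. A methyl group sits on N7. C4 carries a furan ring, which in turn bears a phenoxy group. N6 stands between C4 and N7, and N3 and N9 form the other side of the ring. The reaction as drawn is `C[n:7]1[n:9][n:3][c:4](-c2ccc(Oc3ccccc3)o2)[n:6]1>>C[N-:7][N+:6]#[C:4]c1ccc(Oc2ccccc2)o1.[N:9]#[N:3]`. As drawn, from left to right, this step is a loss of dinitrogen from a 2,5-disubstituted tetrazole to a nitrile imine.

Two bonds break as drawn: C4-N3 and N7-N9. N3 and N9 leave as dinitrogen, while N7 stays attached to N6. In the drawn nitrile imine, a triple bond joins N6 and C4, N6 bears a formal positive charge and N7 a formal negative charge.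

The ring was expected to resist this loss, and that resistance should show in the barrier. The forecaster reasoned that the nitrogen-nitrogen triple bond would pay off only once the ring was largely open. It concluded that the transition state should lie late, with both breaking bonds strongly stretched. The forecaster expected the electron-rich furan ring to stabilise the positive charge developing on C4 and N6, which should lower the barrier a little. It expected this stabilisation to loosen C4-N3 before N7-N9, since the carbon end would be the better stabilised terminus. It pictured all of this in a single stage through one saddle point, with no intermediate.

Now the path itself. Unless something else is named, an energy here is an electronic energy at B3LYP-D3(BJ)/def2-SVP in the gas phase, and a barrier is counted from the minimum at the reactant end of the path. The bond orders are of Wiberg's kind, in the IAO basis. For the bonds C4-N3 and N7-N9, 26% into the stretch of the path in which the bonds change, the electronic energy at B3LYP-D3(BJ)/def2-SVP in the gas phase stands at 31.4 kcal/mol above the minimum at the reactant end of the path; C4-N3 is 1.44 Å long (bond order 1.08), N7-N9 is 1.81 Å long (0.75).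

Where does the saddle point stand on this stretch? The transition state lies at 52% of the stretch of the path in which the bonds change. At that point, 52% into the stretch of the path in which the bonds change, the electronic energy at B3LYP-D3(BJ)/def2-SVP in the gas phase stands at 43.5 kcal/mol above the minimum at the reactant end of the path; C4-N3 is 1.80 Å long (bond order 0.54), N7-N9 is 2.08 Å long (0.38). On its position, the blind forecast that the transition state would be late holds: the two breaking bonds have made 65% of their change in bond order at the transition state, on average: by that measure (under 40% early, over 60% late) it is late; where it lies on the way, in per cent of the stretch, is another measure.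

How high is this saddle point? The climb comes out as a barrier in electronic energy above the minimum at the reactant end of the path at ωB97M-V/def2-TZVP//B3LYP-D3(BJ)/def2-SVP in the gas phase that comes to 51.1 kcal/mol. The path itself has a barrier in electronic energy above the minimum at the reactant end of the path at B3LYP-D3(BJ)/def2-SVP in the gas phase that comes to 43.5 kcal/mol. The blind forecast of 38.0 kcal/mol for the barrier in electronic energy above the minimum at the reactant end of the path at B3LYP-D3(BJ)/def2-SVP in the gas phase was 5.5 kcal/mol too low.

Do C4-N3 and N7-N9 change one after the other? C4-N3 reaches half of its change at 47% of the stretch of the path in which the bonds change; N7-N9 reaches half of its change at 32% of that stretch. The blind forecast that C4-N3 would change before N7-N9 along the path is one that the numbers lean against: they put N7-N9 ahead, though not by enough on every measure for a firm call. The forecast that the path would run in one stage holds: the path has a single stage.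

Finally, the point at 52% of the stretch of the path in which the bonds change is not the path's end: its energy stands 22.5 kcal/mol above the minimum at the product end of the path. The calculation gives a reaction energy in electronic energy between the minima at the two ends of the path at B3LYP-D3(BJ)/def2-SVP in the gas phase that comes to 21.0 kcal/mol.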